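Note to self, on this step: `O=c1o[cH:7][cH:3][cH:9][cH:5]1.N#C/[CH:1]=[CH:2]/C(F)(F)F>>N#C[C@@H:1]1[C@@H:7]2OC(=O)[C@@H:5]([CH:9]=[CH:3]2)[C@H:2]1C(F)(F)F`. First thought on seeing these structures: the ring on the left should be reluctant to react. The forecaster reasoned that the lone pair of the ring oxygen was tied up with the carbonyl. It thought the ring would give up stabilization on the way to the transition state.

The step drawn here, read from left to right, is a Diels-Alder reaction of a 2-pyrone with an alkene. Partner A is `O=c1[cH:5][cH:9][cH:3][cH:7]o1`, which bears C3, C5, C7 and C9, and partner B is `N#C/[CH:1]=[CH:2]/C(F)(F)F`, which bears C1 and C2.

Reading the drawing: the ring of partner A has six atoms, namely the ring oxygen, the carbonyl carbon and the four carbons C7, C3, C9 and C5 in a row. C7 sits next to the ring oxygen and C5 next to the carbonyl carbon. In partner B, C1 carries the cyano group and C2 carries the trifluoromethyl group. Two bonds form, C5-C2 and C7-C1. C2-C1 drops to a single bond. The product is drawn with a double bond at C9-C3, and the ester group bridges C5 and C7.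

Back to the forecast. The forecaster judged partner B to be short of electrons at both ends, with the cyano group pulling on C1 by conjugation and the trifluoromethyl group pulling on C2 inductively. It mistook C7 for the more nucleophilic end of the four-carbon row, which in this pyrone is C5. It also mistook C1 for the more electrophilic carbon of partner B, though the cyano group gives that role to the far carbon, C2. On those premises, C7-C1 should be noticeably shorter and more advanced than C5-C2 at the transition state. The trifluoromethyl group on C2 was expected to hold C5-C2 back further and to add to the cost. The forecaster pictured a concerted but asynchronous transition state with two unequal partial bonds. The forecaster concluded that the deactivated ring should set the height of the barrier, even against so eager a partner. The forecaster inferred from the unequal bonds that the transition state would be central, roughly midway along the path.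

Now for the calculation. The path has a single stage. Then the orbitals, taken one molecule at a time. Partner A has the HOMO of partner A at -6.7 eV at B3LYP-D3(BJ)/def2-SVP and the LUMO of partner A at -1.9 eV at B3LYP-D3(BJ)/def2-SVP. Partner B has the HOMO of partner B at -8.7 eV at B3LYP-D3(BJ)/def2-SVP and the LUMO of partner B at -2.6 eV at B3LYP-D3(BJ)/def2-SVP. Pairing them across the two molecules, the gap from the HOMO of partner A to the LUMO of partner B at B3LYP-D3(BJ)/def2-SVP, 4.2 eV, is smaller than the gap from the HOMO of partner B to the LUMO of partner A at B3LYP-D3(BJ)/def2-SVP, 6.8 eV.

Next question: how high is the climb? The setting, unless another is named: electronic energy, ωB97M-V/def2-TZVP//B3LYP-D3(BJ)/def2-SVP, the gas phase, with a barrier measured from the complex of the two partners. The step costs a barrier of 27.5 kcal/mol at ωB97M-V/def2-TZVP//B3LYP-D3(BJ)/def2-SVP in the gas phase, in electronic energy, above the complex of the two partners. The blind forecast of 22.0 kcal/mol for the barrier in electronic energy above the complex of the two partners at ωB97M-V/def2-TZVP//B3LYP-D3(BJ)/def2-SVP in the gas phase proved 5.5 kcal/mol too low. The whole path spans a -21.9 kcal/mol reaction energy at ωB97M-V/def2-TZVP//B3LYP-D3(BJ)/def2-SVP in the gas phase, in electronic energy, between the minima at the two ends of the path.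

Then the saddle point itself, one bond at a time. The optimised structure has C5-C2 measuring 2.13 Å at the transition state. The forecast of 2.45 Å for C5-C2 proved 0.32 Å too long. The other new bond comes with C7-C1 measuring 2.27 Å. The forecast of 2.15 Å for C7-C1 proved 0.12 Å too short, which counts as a hit. Set side by side, C5-C2 at the transition state, 2.13 Å, is shorter than C7-C1, 2.27 Å. The product has C5-C2 measuring 1.56 Å at the product end of the path and C7-C1 measuring 1.56 Å.

Now the bonding at the saddle point, and what the words mean: charges are IAO charges and bond orders are Wiberg bond orders in the IAO basis, at B3LYP-D3(BJ)/def2-SVP. The two new bonds stand at a C5-C2 bond order of 0.43 at the transition state and a C7-C1 bond order of 0.34. Inside the ring of partner A the structure has a C9-C3 bond order of 1.49, a C5-C9 bond order of 1.32 and a C3-C7 bond order of 1.35. The drawn double bond of partner B comes with a C2-C1 bond order of 1.37. Charge has moved between the molecules as well: partner A has given up 0.14 e of charge at the transition state, and partner B has taken up 0.14 e of charge at the transition state.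

Last question: how far along the path does the saddle point sit? C5-C2 stands at 45% of its change in bond order at the transition state, and C7-C1 stands at 36% of its change in bond order. The forecast that C7-C1 would be shorter and more advanced than C5-C2 does not hold. On average the two forming bonds stand at 41% of their change in bond order. On the look of the transition state, the blind forecast that the transition state would be central holds: the saddle point is central.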